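`[CH:2]#[N+:7][CH2-:1].COC(=O)C1=CC(=O)[CH:5]=[CH:4]C1=O`

C4 and C5 each carry one hydrogen, and each stands next to a ketone carbonyl carbon of the quinone, as the drawn reaction shows: `[CH:2]#[N+:7][CH2-:1].COC(=O)C1=CC(=O)[CH:5]=[CH:4]C1=O>>COC(=O)C1=CC(=O)[C@@H:5]2[CH:2]=[N:7][CH2:1][C@@H:4]2C1=O`. The carbonyl carbon next to C4 is bonded to the ring carbon that bears the methoxycarbonyl ester group. That ring carbon is double-bonded to a ring carbon with one hydrogen, which in turn is bonded to the carbonyl carbon next to C5. The quinone ring as drawn has six members and two carbon-carbon double bonds. One double bond carries the ester group; the other, between C5 and C4, carries only hydrogens. The second reactant is a nitrile ylide, a chain of three heavy atoms: C2, with one hydrogen, is triple-bonded to N7, and N7 is joined to the methylene carbon C1. N7 bears a formal plus charge and C1 a formal minus charge. The ends of this chain, C2 and C1, meet the ring carbons C5 and C4. C2-C5 forms and C1-C4 forms in the same step, and C5-C4 drops to a single bond. The methylene end therefore lies on the ring carbon two bonds from the ester-bearing carbon, and the end with one hydrogen lies on the other. The product as drawn has a new five-membered ring fused to the six-membered ring. Around the new ring the atoms run C5, C2, N7, C1, C4. The carbon-nitrogen triple bond of the reactant is drawn as a double bond in the product, and the formal charges are gone. C4 and C5 each keep one hydrogen and are drawn as stereocentres. The ester group, both ketone carbonyl groups and the ester-bearing double bond are drawn unchanged.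

Energies are electronic, at B3LYP-D3(BJ)/def2-SVP; the barrier is counted from the complex of the two partners; each number in a solvent rests on single points at the gas-phase geometries and is set against the gas phase; 0.5 kcal/mol or less counts as about the same. The calculation finds a barrier of 3.6 kcal/mol in the gas phase for this step. In acetonitrile the conductor-like model lowers the barrier by 1.1 kcal/mol and SMD lowers it by 1.1 kcal/mol. In toluene the conductor-like model lowers the barrier by 0.5 kcal/mol and SMD lowers it by 0.5 kcal/mol: both count as about the same as in the gas phase. Of the two solvents in the conductor-like model, acetonitrile gives the lower barrier, by 0.6 kcal/mol. The charges are IAO charges. The labelled atoms are C1 and C2, the methylene carbon and the carbon with one hydrogen at the ends of the chain, N7, the nitrogen between them, and C4 and C5, the ring carbons of the double bond that carries only hydrogens; at them C2-C5 and C1-C4 form and C5-C4 drops to a single bond. The labelled atoms bear about as much charge, whatever its sign, at the transition state as at the reactant end of the path. Take 100 steps computed alike whose labelled atoms bear about as much charge, signs aside, at the transition state: acetonitrile in the conductor-like model lowers the barrier in 51 of them, leaves it about the same in 33 and raises it in 16; this step is among the 51 with the lower barrier; in SMD acetonitrile lowers this step's barrier.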